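What do the two sides of this step look like, atom by atom? Start with the groups that the drawing places on the reacting atoms in `C/[CH:1]=[C:8](\C(F)F)[O:9][B:7](C)C.C[CH:3]=[O:5]>>C[C@H:1]([C:8](C(F)F)=[O:9])[C@@H:3](C)[O:5][B:7](C)C`. As drawn, from left to right, this step is an aldol addition of a boron enolate to an aldehyde over a ring of six in which boron passes from the enolate's oxygen to the aldehyde's. The enolate is `C/[CH:1]=[C:8](/[O:9][B:7](C)C)C(F)F`: C1, with a methyl group and a hydrogen, is double-bonded to C8, and C8 carries a difluoromethyl group and O9. Across that double bond, the methyl group on C1 stands on the same side as the difluoromethyl group. O9 is bonded to B7, a boron atom with two methyl groups. The aldehyde is `C[CH:3]=[O:5]`: C3 carries a methyl group and a hydrogen and is double-bonded to O5. The product is the single molecule `C[B:7](C)[O:5][C@H:3](C)[C@H:1](C)[C:8](=[O:9])C(F)F`, a ketone at C8, which bears the difluoromethyl group. Its C1 carries a methyl group, a hydrogen and C3, and its C3 carries a methyl group, a hydrogen and O5, so each of these two carbons holds four different groups. Two bonds are new on the product side, C1-C3 and B7-O5, and one is gone, O9-B7. C8-O9 rises to a double bond, while C1-C8 and O5-C3 each drop to a single bond. Both levels are run on one set of geometries, from B3LYP-D3(BJ)/def2-SVP; reaction energies are differences between the separate, relaxed molecules of the two sides; all energies are electronic energies in the gas phase. The reaction energy of this step is -27.3 kcal/mol at B3LYP-D3(BJ)/def2-SVP, -22.3 kcal/mol at B3LYP-D3(BJ)/def2-TZVP: the reaction energy shifts by +5.0 kcal/mol. Over 54 counted steps of this class, the shift has its median at +4.9 kcal/mol; +3.9 kcal/mol to +5.6 kcal/mol holds eight of ten; this step is among those counted and lies inside that span. With a further step of this class in hand, the estimate of the reaction energy at B3LYP-D3(BJ)/def2-TZVP is the value at B3LYP-D3(BJ)/def2-SVP plus 4.9 kcal/mol, with a margin of 1.0 kcal/mol, that span's farthest reach from its median; the margin is on the shift between the two levels alone, not on how accurate either level is. Worked on this step, -27.3 kcal/mol plus 4.9 kcal/mol makes -22.4 kcal/mol; the value computed at B3LYP-D3(BJ)/def2-TZVP is -22.3 kcal/mol, 0.1 kcal/mol away, inside the margin.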